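The problem: for the rearrangement `[H]/[N:5]=[C:4](\O)[CH:3](O)[NH2:9]>>O[C:4]1([NH2:9])[NH:5][CH:3]1O`, how high is the barrier, and where does the transition state stand between the two sides? The answer is wanted in the following convention. Bond orders (Wiberg, IAO basis) and IAO charges are ours, at B3LYP-D3(BJ)/def2-SVP on the geometries of the RGD1 data set. The saddle point and the energies are that set's own: electronic energies at B3LYP-D3/TZVP in the gas phase, each side as the set optimised it. The set assigned the saddle point to this reaction with a trained classifier, and it reports no path followed from it at a DFT level.

Begin with the drawn structures. In the reactant the amino nitrogen N9 sits on C3, and N5 is doubly bonded to C4. In the product N9 sits on C4, and N5 bridges C3 and C4 in a three-membered ring. So C4-N9 forms, C3-N5 forms, C3-N9 breaks, and C4-N5 drops to a single bond. At the saddle point the reacting atoms make a ring of four.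

What would one say without a computer? The forecaster reasoned that a strong single bond to N9 has to be given up while N5 bends sharply towards C3. It thought that nothing in the gas phase would steady the separated charges. The hydroxyl group on C3 was expected to help a little by supporting positive character at that carbon, and the forecaster thought that the barrier would be very high all the same. The forecaster pictured N9 bridging the two carbons. It argued that the bond being lost should be strongly stretched and that the new bond to C4 should be substantially made.

Now the energies. The climb comes out as a barrier of 84.5 kcal/mol above the reactant. On that height: the blind forecast of 74.0 kcal/mol for the barrier lies 10.5 kcal/mol under the calculated value. The two sides are separated by a 32.5 kcal/mol reaction energy, and the way back has a 52.0 kcal/mol reverse barrier above the product.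

Next the geometry. The optimised saddle point has 1.60 Å for C4-N9 and 2.28 Å for C3-N5 and 2.09 Å for C3-N9 at the transition state. For the new bond of the amino group, the forecast of 1.55 Å for C4-N9 is 0.05 Å shorter than the calculated value and counts as a hit. The forecast of 2.20 Å for C3-N9 is 0.11 Å longer than the calculated value and counts as a hit.

How far has each bond come? In bond-order terms, C4-N9 stands at 66% of its change in bond order, and C3-N9 stands at 63% of its change in bond order. The ring closure is a different matter: C3-N5 stands at 17% of its change in bond order. Over all of them, the three forming and breaking bonds have made 49% of their change in bond order on average.

In short: a barrier of 84.5 kcal/mol above the reactant at B3LYP-D3/TZVP; a central transition state.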